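`COCOC(=O)[N:8]=[S@:7](C)[CH2:5][CH3:9]`

Sulfur S7 carries a methyl group, an ethyl group bound through C5, and a double bond to N8, and N8 carries a carbonyl group, as drawn in `COCOC(=O)[N:8]=[S@:7](C)[CH2:5][CH3:9]>>[CH2:9]=[CH2:5].COCOC(=O)[NH:8][S:7]C`. The step drawn here, read from left to right, is a syn elimination of a sulfilimine over five centres, the nitrogen taking the beta hydrogen, giving an alkene and a sulfenamide.

The reactant, `[CH3:9][CH2:5][S@@:7](C)=[N:8]C(=O)OCOC`, is the sulfilimine. The carbonyl carbon on N8 bears an oxygen that leads through a methylene to a second oxygen and a methyl group, a methoxymethyl ester. C5 is the methylene of the ethyl group, joined to S7 and C9. C9 is the methyl end, carrying three hydrogens, H9 among them. S7 is drawn with a defined configuration. On the product side stand two molecules. `[CH2:9]=[CH2:5]` is ethene, made of C5 and C9 alone, each with two hydrogens. `COCOC(=O)[NH:8][S:7]C` is the sulfenamide: N8 carries the former H9, the carbonyl group and S7, and S7 carries the methyl group, with no configuration drawn at it. New on the product side is the H9-N8 bond. The H9-C9 bond is lost, and the C5-S7 bond is lost. C9-C5 rises to a double bond. The sulfur-nitrogen bond is drawn double in the reactant and single in the sulfenamide.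

All energies are electronic energies in the gas phase; a reaction energy is the difference between the separate, relaxed molecules of the two sides; the two levels differ in how the energy is computed, not in the structures: the geometries are those of B3LYP-D3(BJ)/def2-SVP. This step's reaction energy reads -10.4 kcal/mol at B3LYP/def2-SVP and -4.6 kcal/mol at B3LYP-D3(BJ)/def2-SVP: a shift of +5.8 kcal/mol. Within the class, over 95 counted steps, the median shift is +6.2 kcal/mol and eight of ten fall between +5.5 kcal/mol and +9.0 kcal/mol; among those counted, this step lies inside that span. With a further step of this class in hand, its reaction energy at B3LYP/def2-SVP plus 6.2 kcal/mol stands for the one at B3LYP-D3(BJ)/def2-SVP, allowing 2.8 kcal/mol, as far as that span reaches from the median; the margin is on the shift between the two levels alone, not on how accurate either level is. This step by the rule: -10.4 kcal/mol plus 6.2 kcal/mol comes to -4.2 kcal/mol; the value computed at B3LYP-D3(BJ)/def2-SVP is -4.6 kcal/mol, 0.4 kcal/mol away, inside the margin; the rule aside, 5.8 kcal/mol separates the value at B3LYP/def2-SVP from the value at B3LYP-D3(BJ)/def2-SVP.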